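The bonds to be made and broken are read from the labelled reaction `C/[N:3]=[C:2](\C)[CH-:8][N+:6]#[C:4]C(F)(F)F>>C[n:3]1[c:2](C)[cH:8][n:6][c:4]1C(F)(F)F`. The step drawn here, read from left to right, is a ring closure of a C-imidoyl nitrile ylide to an imidazole. On the left stands an open chain: N3 carries a methyl group and a double bond to C2; C2 carries a second methyl group and a single bond to C8; C8 bears one hydrogen and the formal negative charge and is joined to N6, which bears the formal positive charge and a triple bond to C4; C4 carries the trifluoromethyl group. On the right stands an imidazole, a neutral five-membered ring of N3, C2, C8, N6 and C4. The one new bond is C4-N3, which closes the ring between the two ends of that chain. No connection between two atoms is gone. In a Kekulé drawing of the ring, C2-N3 drops to a single bond, C8-C2 rises to a double bond, and C4-N6 changes from triple to double. N3 in the product is bonded to three carbons: C2, C4 and its methyl carbon. N6 is bonded to two carbons, C4 and C8. Electronic energies in the gas phase are used throughout; the geometries come from B3LYP-D3(BJ)/def2-SVP and stay the same at both levels; each reaction energy is taken between the reactant and the product, each at its lowest located minimum. This step's reaction energy is -67.6 kcal/mol at M06-2X/def2-TZVP and -68.6 kcal/mol at ωB97M-V/def2-TZVP: the reaction energy shifts by -1.0 kcal/mol. Within the class, over 43 counted steps, the shift has a median of -1.8 kcal/mol, eight of ten from -2.5 kcal/mol to -1.3 kcal/mol; among those counted, this step lies over that span. As to a further step of the class, the estimate of the reaction energy at ωB97M-V/def2-TZVP is the value at M06-2X/def2-TZVP less 1.8 kcal/mol, with a margin of 0.7 kcal/mol, as far as that span reaches from the median; it is the shift's spread that the margin measures: how near either level comes to the true value is another matter. On this step: -67.6 kcal/mol less 1.8 kcal/mol gives -69.4 kcal/mol; the value computed at ωB97M-V/def2-TZVP is -68.6 kcal/mol; the difference, 0.8 kcal/mol, is outside the margin.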